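`COC(=O)[C:8]1=[C:6](N(C)C(C)=O)[C@@H:7]2O[C@H:2]1[CH:4]=[CH:9]2`

As drawn, the step carries two groups beside its reacting atoms, a methyl ester group on C8 and an amide nitrogen on C6: `COC(=O)[C:8]1=[C:6](N(C)C(C)=O)[C@@H:7]2O[C@H:2]1[CH:4]=[CH:9]2>>COC(=O)[c:8]1[c:6](N(C)C(C)=O)[cH:7]o[cH:2]1.[CH:9]#[CH:4]`. The step drawn here, read from left to right, is a retro-Diels-Alder loss of an alkyne from a 7-oxanorbornadiene to a furan.

The reactant `COC(=O)[C:8]1=[C:6](N(C)C(C)=O)[C@H:7]2[CH:9]=[CH:4][C@@H:2]1O2` is a bicycle with two bridgehead carbons, C7 and C2, each bearing one hydrogen. Three bridges join them: a single oxygen atom, the two-carbon unit of C6 and C8, and the two-carbon unit of C9 and C4. Both two-carbon bridges hold a double bond as drawn, C6 to C8 in one and C4 to C9 in the other. C7 is bonded to C6 and to C9; C2 is bonded to C8 and to C4. C8 carries the methyl ester group, attached through its carbonyl carbon. C6 carries the nitrogen of a tertiary amide, and that nitrogen bears a methyl group and an acetyl group. The bridgehead C7 therefore has the amide-bearing carbon as its neighbour, and the bridgehead C2 has the ester-bearing carbon as its neighbour. The bridge of C4 and C9 carries hydrogens alone, one on each carbon.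

Two bonds break, C7-C9 and C2-C4, and the one molecule becomes two. C7-C9 breaks at one bridgehead and C2-C4 breaks at the other. The unsubstituted bridge leaves as the alkyne `[CH:9]#[CH:4]`, in which C4-C9 rises to a triple bond. What remains is the five-membered ring of the furan `COC(=O)[c:8]1[cH:2]o[cH:7][c:6]1N(C)C(C)=O`, made of C2, C8, C6, C7 and the oxygen. In its drawn form with localised double bonds, C7-C6 rises to a double bond, C8-C2 rises to a double bond, and C6-C8 drops to a single bond. The oxygen stays bonded to both C7 and C2, and no group moves: the methyl ester group remains on C8, the amide nitrogen on C6, and one hydrogen each on C7 and C2, now ring carbons of the furan. Of the six carbons C2, C4, C6, C7, C8 and C9, two carry the substituents and four carry hydrogen.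

Energies are electronic, at B3LYP-D3(BJ)/def2-SVP in the gas phase, counted from the minimum at the reactant end of the path; how far a bond has come means the share made of its change in Wiberg bond order between the path's two ends. 41.6 kcal/mol is the barrier, +14.4 kcal/mol the reaction energy. At the saddle point C7-C9 measures 2.20 Å (bond order 0.36) and C2-C4 measures 2.12 Å (bond order 0.40). At the saddle point the two breaking bonds have come 61% of their way on the mean; its class, 90 steps computed alike, has a median of 60%, with eight of ten from 59% to 62%: this step lies at the upper edge of that span, within a point of its end. Of these steps the half with a reaction energy of +11.2 kcal/mol or under has its saddle points at a median of 60%, the other half at 61%: within a point of each other: in this class the two halves do not part; this step is of the more uphill half. From class to class: of the 87 classes computed alike, the third whose median reaction energies are the most downhill (-107.9 kcal/mol to -31.5 kcal/mol) has its classes' saddle points at a median of 27%, the middle third 39%, the third at the uphill end (-9.5 kcal/mol to +39.7 kcal/mol) 51%; this step's class, at +11.2 kcal/mol, is of the last third; for related steps textbooks know this direction, the more downhill the earlier the saddle point, as the Hammond postulate. A next step of this step's class has 2 points to allow for around the class's median: eight of ten or more of its steps keep within that.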